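In the step `C[C:9](C)=[CH:3][CH2:5][O:7][S@:2](=O)c1ccccc1>>C[C:9](C)([CH:3]=[CH2:5])[S@@:2](=O)(c1ccccc1)=[O:7]`, two methyl groups sit on C9, which is joined by a double bond to C3. C3 carries one hydrogen and is bonded to the methylene carbon C5, and C5 bears O7. O7 links this chain to S2, and S2 also carries a phenyl ring and a second oxygen, drawn double-bonded to it. On the product side, S2 is bonded to C9 and holds both oxygens, while the two methyl groups stay on C9 and C5 has become a methylene end. Reading the two sides against each other, C9-S2 forms and C5-O7 breaks; C3-C5 rises to a double bond, C9-C3 drops to a single bond and O7-S2 rises to a double bond. The step drawn here, read from left to right, is a [2,3] rearrangement of an allyl sulfinate to an allyl sulfone.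

At the saddle point, the reacting atoms C9, C3, C5, O7 and S2 form a ring of five atoms. That saddle point and the minima on both sides were optimised at B3LYP-D3(BJ)/def2-SVP in the gas phase. Every other level here is a single point on those geometries. How high is the barrier at the level of the geometry? What does each of the other levels do to that number? And where does the product lie against the reactant at each level?

For the numbers below, read every energy as electronic energy at B3LYP-D3(BJ)/def2-SVP in the gas phase unless the sentence names something else, and every barrier as measured from the reactant at its lowest located minimum. Beginning with the dispersion term, at B3LYP-D3(BJ)/def2-SVP, in electronic energy, the D3(BJ) dispersion term lowers the barrier, counted from the reactant at its lowest located minimum, by 4.3 kcal/mol. On the same basis set with another functional, set against B3LYP-D3(BJ)/def2-SVP, PBE0-D3(BJ)/def2-SVP//B3LYP-D3(BJ)/def2-SVP raises the barrier, counted from the reactant at its lowest located minimum, by 1.5 kcal/mol, both in electronic energy in the gas phase. Again on that basis set, set against B3LYP-D3(BJ)/def2-SVP, ωB97X-D/def2-SVP//B3LYP-D3(BJ)/def2-SVP raises the barrier, counted from the reactant at its lowest located minimum, by 6.5 kcal/mol, both in electronic energy in the gas phase. Changing functional and basis set at once, set against B3LYP-D3(BJ)/def2-SVP, M06-2X/6-31G(d)//B3LYP-D3(BJ)/def2-SVP raises the barrier, counted from the reactant at its lowest located minimum, by 7.4 kcal/mol, both in electronic energy in the gas phase.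

The barriers themselves come next, in the same order of levels. The reactant faces a 30.6 kcal/mol barrier at B3LYP-D3(BJ)/def2-SVP in the gas phase, in electronic energy, above the reactant at its lowest located minimum. Dispersion aside, the calculation has a 34.9 kcal/mol barrier at B3LYP/def2-SVP//B3LYP-D3(BJ)/def2-SVP in the gas phase, in electronic energy, above the reactant at its lowest located minimum. The next level brings a 32.1 kcal/mol barrier at PBE0-D3(BJ)/def2-SVP//B3LYP-D3(BJ)/def2-SVP in the gas phase, in electronic energy, above the reactant at its lowest located minimum. The saddle point then stands at a 37.1 kcal/mol barrier at ωB97X-D/def2-SVP//B3LYP-D3(BJ)/def2-SVP in the gas phase, in electronic energy, above the reactant at its lowest located minimum. The last level yields a 38.0 kcal/mol barrier at M06-2X/6-31G(d)//B3LYP-D3(BJ)/def2-SVP in the gas phase, in electronic energy, above the reactant at its lowest located minimum.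

Now the reaction energies, level by level in that order. The two ends of the step are separated by a reaction energy of 0.1 kcal/mol at B3LYP-D3(BJ)/def2-SVP in the gas phase, in electronic energy, between the reactant and the product, each at its lowest located minimum. The next level brings a reaction energy of 6.7 kcal/mol at B3LYP/def2-SVP//B3LYP-D3(BJ)/def2-SVP in the gas phase, in electronic energy, between the reactant and the product, each at its lowest located minimum. For the two ends, the calculation then has a reaction energy of -3.3 kcal/mol at PBE0-D3(BJ)/def2-SVP//B3LYP-D3(BJ)/def2-SVP in the gas phase, in electronic energy, between the reactant and the product, each at its lowest located minimum. Next comes a reaction energy of -1.7 kcal/mol at ωB97X-D/def2-SVP//B3LYP-D3(BJ)/def2-SVP in the gas phase, in electronic energy, between the reactant and the product, each at its lowest located minimum. The last level yields a reaction energy of -2.7 kcal/mol at M06-2X/6-31G(d)//B3LYP-D3(BJ)/def2-SVP in the gas phase, in electronic energy, between the reactant and the product, each at its lowest located minimum. Outside that comparison, ωB97M-V/def2-TZVP, which benchmarks usually find more accurate, gives this step a barrier of 31.9 kcal/mol and a reaction energy of -12.8 kcal/mol on the same geometries.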